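The first thought on seeing the structures would go to the selenium atom beside the double bond. That atom should act as a lone-pair donor. The drawn step is `Clc1cccc([N:7]=[N+:4]=[N-:8])c1.C[Se][CH:6]=[CH2:5]>>C[Se][C@H:6]1[N:8]=[N:4][N:7](c2cccc(Cl)c2)[CH2:5]1`.

The step drawn here, read from left to right, is a 1,3-dipolar cycloaddition of an azide to an alkene.

Partner A is `[N-:8]=[N+:4]=[N:7]c1cccc(Cl)c1`, which bears N4, N7 and N8, and partner B is `[CH2:5]=[CH:6][Se]C`, which bears C5 and C6.

The selenium with its methyl group stands on C6, and the chlorinated aryl ring stands on N7. Two bonds form, N7-C5 and N8-C6, and the product holds a ring of five atoms: N7, N4, N8, C6 and C5.

Which end of the alkene should bond more readily? The forecaster reasoned that the selenium would push electron density onto the terminal carbon C5. Partner B should then be the nucleophilic side, and partner A should be the electrophilic side. The chlorinated aryl ring was thought to pull density out of the nitrogen chain. The forecaster reasoned that C5 would reach for N7 first, on the mistaken premise that the empty orbital of the azide has its largest lobe on N7, when in fact the terminal N8 is the end with the larger lobe. On that premise, C6 should trail in bonding to N8, and the forecaster thought the methylselanyl group would resist that approach. N7-C5 should therefore be distinctly shorter than N8-C6 at the transition state.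

How high should the barrier be? The forecaster reasoned that the selenium would lower it somewhat. It reasoned that the aryl group on the azide would help a little. Counting from the complex of the two partners should add some back.

What should the transition state look like? The forecaster expected the forming bonds to be still long. It expected the reactant geometries to be only modestly distorted, so the transition state should be early.

How high is the climb in the calculation? The level is B3LYP-D3(BJ)/def2-TZVP//B3LYP-D3(BJ)/def2-SVP in the gas phase, the energies are given in electronic energy and a barrier is counted from the complex of the two partners, unless something else is named. One figure for the climb is a barrier of 15.0 kcal/mol in electronic energy above the separated molecules at B3LYP-D3(BJ)/def2-SVP in the gas phase. The main figure is a barrier of 23.4 kcal/mol in electronic energy above the complex of the two partners at B3LYP-D3(BJ)/def2-TZVP//B3LYP-D3(BJ)/def2-SVP in the gas phase. The blind forecast of 20.0 kcal/mol for the barrier in electronic energy above the complex of the two partners at B3LYP-D3(BJ)/def2-TZVP//B3LYP-D3(BJ)/def2-SVP in the gas phase lies 3.4 kcal/mol under the calculated value.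

What does the climb pay for? The electronic distortion energy of partner B at B3LYP-D3(BJ)/def2-SVP in the gas phase, 8.0 kcal/mol, is smaller than that of partner A, 22.2 kcal/mol. Set against those costs is an electronic interaction energy of -15.3 kcal/mol between the two distorted partners at the transition state at B3LYP-D3(BJ)/def2-SVP in the gas phase. For the closed ring, the calculation has a reaction energy that comes to -16.8 kcal/mol in electronic energy between the minima at the two ends of the path at B3LYP-D3(BJ)/def2-TZVP//B3LYP-D3(BJ)/def2-SVP in the gas phase.

Where do the forming bonds stand at the saddle point? The optimised structure has N7-C5 at 2.12 Å at the transition state. The forecast of 2.15 Å for N7-C5 is 0.03 Å longer than the calculated value and counts as a hit.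

At the other end of the nitrogen chain, the same structure has N8-C6 at 2.16 Å. The forecast of 2.35 Å for N8-C6 is 0.19 Å longer than the calculated value.

How do those two distances compare with the finished ring? The product has N7-C5 at 1.46 Å at the product end of the path and N8-C6 at 1.47 Å.

The last question needs one more convention: bond orders are Wiberg bond orders in the IAO basis and charges are IAO charges, at B3LYP-D3(BJ)/def2-SVP. How far have the two bonds come? The saddle point carries an N7-C5 bond order of 0.35 at the transition state and an N8-C6 bond order of 0.35. N7-C5 has made 36% of its change in bond order, and N8-C6 has made 35% of its change in bond order. On average the two forming bonds stand at 35% of their change in bond order. The blind forecast that the transition state would be early holds: the transition state is early. With the geometries unchanged, a better level, ωB97M-V/def2-TZVP, gives this step a barrier of 25.4 kcal/mol above the complex of the two partners and a reaction energy of -26.0 kcal/mol.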